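`CO[C@H]1[C@H](C=O)[C@H:4]2[C:9](=O)[O:5][C@@H:7]1[CH:1]=[CH:2]2`

As a synthetic chemist, I look first at what hangs on the reacting carbons. C4 carries the lactone carbonyl carbon C9 and stands next to the ring carbon with the aldehyde group. C7 carries the lactone oxygen O5 and stands next to the ring carbon with the methoxy group. The alkene C2-C1 bridges C4 and C7.

The step as drawn is `CO[C@H]1[C@H](C=O)[C@H:4]2[C:9](=O)[O:5][C@@H:7]1[CH:1]=[CH:2]2>>O=[C:9]=[O:5].CO[C@H]1[C@H](C=O)[CH:4]=[CH:2][CH:1]=[CH:7]1`.

As drawn, from left to right, this step is a retro-Diels-Alder loss of carbon dioxide from the bicyclic adduct of a 2-pyrone and an alkene.

C4-C9 and C7-O5 break. O5-C9 rises to a double bond, and so do C4-C2 and C1-C7, while C2-C1 drops to a single bond.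

The forecaster reasoned that this would be a thermal six-electron fragmentation. It assumed that the aldehyde and methoxy groups would exert only small effects. From the structures, one would expect a barrier typical of lactone extrusions. The reaction should be downhill in electronic energy. The forecaster argued that carbon dioxide would be an exceptionally stable fragment to release. It thought that two weak sigma bonds would be traded for a strong carbon-oxygen pi bond and a conjugated diene. It judged that the gain should stay moderate, with a diene that is not aromatic.

For the numbers that follow, unless the sentence names something else, read every energy as electronic energy at ωB97M-V/def2-TZVP on geometries from B3LYP-D3(BJ)/def2-SVP in the gas phase and every barrier as measured from the reactant at its lowest located minimum. The calculation finds a barrier of 40.5 kcal/mol above the reactant at its lowest located minimum, in electronic energy at ωB97M-V/def2-TZVP//B3LYP-D3(BJ)/def2-SVP in the gas phase. On the height of this climb, the blind forecast of 33.0 kcal/mol for the barrier in electronic energy above the reactant at its lowest located minimum at ωB97M-V/def2-TZVP//B3LYP-D3(BJ)/def2-SVP in the gas phase turned out 7.5 kcal/mol too low.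

Now for the other kinds of energy at the same saddle point. With zero-point energy included, the climb comes out as a barrier of 38.0 kcal/mol above the reactant at its lowest located minimum, in electronic energy with zero-point energy at ωB97M-V/def2-TZVP//B3LYP-D3(BJ)/def2-SVP in the gas phase. Enthalpy gives a barrier of 38.3 kcal/mol above the reactant at its lowest located minimum, in enthalpy at ωB97M-V/def2-TZVP//B3LYP-D3(BJ)/def2-SVP in the gas phase. Free energy gives a barrier of 37.5 kcal/mol above the reactant at its lowest located minimum, in free energy (harmonic, 1 atm) at ωB97M-V/def2-TZVP//B3LYP-D3(BJ)/def2-SVP in the gas phase. On the molar standard state, the entry is a barrier of 37.5 kcal/mol above the reactant at its lowest located minimum, in free energy (harmonic, 1 M) at ωB97M-V/def2-TZVP//B3LYP-D3(BJ)/def2-SVP in the gas phase.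

The treatment of low modes after Grimme gives each vibration an entropy between that of a harmonic oscillator and that of a free rotor, closer to the rotor the softer the vibration, while zero-point energy and enthalpy stay harmonic. This treatment gives a barrier of 37.6 kcal/mol above the reactant at its lowest located minimum, in free energy (low modes after Grimme, 1 atm) at ωB97M-V/def2-TZVP//B3LYP-D3(BJ)/def2-SVP in the gas phase. Its molar counterpart is a barrier of 37.6 kcal/mol above the reactant at its lowest located minimum, in free energy (low modes after Grimme, 1 M) at ωB97M-V/def2-TZVP//B3LYP-D3(BJ)/def2-SVP in the gas phase.

Where does the count start? A second starting point gives a barrier of 40.0 kcal/mol above the minimum at the reactant end of the path, in electronic energy at ωB97M-V/def2-TZVP//B3LYP-D3(BJ)/def2-SVP in the gas phase.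

Now to where the step leads. The path ends with a reaction energy that comes to -7.0 kcal/mol between the minima at the two ends of the path, in electronic energy at ωB97M-V/def2-TZVP//B3LYP-D3(BJ)/def2-SVP in the gas phase. A second figure is a reaction energy that comes to -10.8 kcal/mol between the minima at the two ends of the path, in electronic energy at B3LYP-D3(BJ)/def2-SVP in the gas phase. Full separation gives a reaction energy that comes to -1.3 kcal/mol between the separate, relaxed molecules of the two sides, in electronic energy at ωB97M-V/def2-TZVP//B3LYP-D3(BJ)/def2-SVP in the gas phase. The blind forecast of -18.0 kcal/mol for the reaction energy in electronic energy between the separate, relaxed molecules of the two sides at ωB97M-V/def2-TZVP//B3LYP-D3(BJ)/def2-SVP in the gas phase turned out 16.7 kcal/mol too low.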